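The bonds to be made and broken are those that separate the two sides of `CC(=O)N[C@]1(C)C[C@H:8]2[CH:3]=[N:4][C@:2]1(C)[N:7]=[N:1]2>>CC(=O)N[C@]1(C)C[CH:8]=[CH:3][N:4]=[C:2]1C.[N:1]#[N:7]`. The step drawn here, read from left to right, is a retro-Diels-Alder loss of dinitrogen from the bridged adduct of an azine and an alkene or allene. C2-N7 and N1-C8 break, and no bond forms between atoms that stand unconnected in the reactant. The reactant is one bicyclic molecule with two bridgehead carbons, C2 and C8, spanned by three bridges of two atoms each: N7 and N1; C3 and N4; and a pair of carbons. The product side holds two molecules. One is dinitrogen, made of N1 and N7, in which N7-N1 rises from a double to a triple bond. The other is a single six-membered ring with two double bonds and an acetylamino group on its one quaternary carbon. Within this ring, C3-N4 drops to a single bond, while C2-N4 and C8-C3 each rise to a double bond. At the bridgeheads, C2 carries a methyl group and C8 a hydrogen. The ring carbon next to C2 bears a second methyl group and the acetylamino group, and a methylene group stands next to C8. The reactant is drawn with three stereocentres, among them C2 and C8. The ring product is drawn with one, the carbon bearing the acetylamino group. Energies, geometries and harmonic frequencies alike come from B3LYP-D3(BJ)/def2-SVP, gas phase; both reaction energies are taken between the separate, relaxed molecules of the two sides, the reactant side's energy being taken off the product side's; in this class one molecule becomes two. This step's reaction energy is -32.2 kcal/mol in electronic energy and -36.2 kcal/mol with zero-point energy: a correction of -4.0 kcal/mol. Every vibration keeps some energy even at absolute zero, its zero-point energy; two molecules made from one have fewer vibrations together than the one had. Taking every class together, over 8,144 computed steps in which one molecule becomes two, none larger than 24 non-hydrogen atoms, the median correction is -3.8 kcal/mol, four in five from -5.0 kcal/mol to -2.4 kcal/mol; without a class to go by, the estimate is the electronic reaction energy less 3.8 kcal/mol, give or take 1.4 kcal/mol. Within the class, over 538 counted steps, the correction has its median at -4.1 kcal/mol; -4.4 kcal/mol to -3.8 kcal/mol holds four of five; the step told here stands inside that range. To estimate the reaction energy with zero-point energy of a further step of this class, take 4.1 kcal/mol off its electronic reaction energy and allow 0.3 kcal/mol, that range's farthest reach from its median; it is the correction's spread that the margin measures: how accurate the reaction energy is at this level is another matter. On this step the coarser rule gives -36.0 kcal/mol against -36.2 kcal/mol computed: 0.2 kcal/mol apart, inside the coarser rule's margin of 1.4 kcal/mol. The class's rule yields -32.2 kcal/mol less 4.1 kcal/mol, that is -36.3 kcal/mol, and leaves 0.1 kcal/mol to the computed -36.2 kcal/mol: inside the class's margin of 0.3 kcal/mol; of the two the class's rule lands nearer.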